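What could the forecaster see, and what stayed hidden from it? It had the structures, the bonds that change, the level and the medium. It had no number of the calculation, neither a length nor an energy. So begin where it began, with the drawing: `C[C:6](C)=[CH:3]F.O=[N+]([O-])c1cccc([C:7](=[O:4])[O:9][OH:2])c1>>C[C:6]1(C)[C@H:3](F)[O:2]1.O=[N+]([O-])c1cccc([C:7]([OH:4])=[O:9])c1`. The step drawn here, read from left to right, is an epoxidation of an alkene by a peracid (the Prilezhaev reaction). Partner A is `C[C:6](C)=[CH:3]F`, which bears C3 and C6, and partner B is `[O:4]=[C:7]([O:9][OH:2])c1cccc([N+](=O)[O-])c1`, which bears H2, O2, O4, C7 and O9.

What can be read off the drawing with certainty? In partner A, C3 and C6 are joined by a double bond; C6 carries two methyl groups and C3 carries a fluorine. In partner B, a peroxy chain runs from C7 through O9 and O2 to H2. C7 also carries the carbonyl oxygen O4, and a nitro group stands on the ring. Three bonds form: C6-O2, C3-O2 and H2-O4. Two break: O2-H2 and O2-O9. C6-C3 drops to a single bond, C7-O4 drops to a single bond, and O9-C7 rises to a double bond. O2 ends up in a ring with C3 and C6, and partner B leaves as a carboxylic acid.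

The drawing gives no height and no distance, and for these the forecaster had to argue. It reasoned that the two methyl groups would enrich the double bond in electrons. It also reasoned that they would help C6 carry positive charge. The fluorine should withdraw electrons and should also donate its lone pairs, and the forecaster judged its net effect on the barrier to be small. The forecaster thought that the nitro group would make O2 more electrophilic. It concluded that these effects together should lower the barrier. The forecaster expected C3 to be the carbon less able to carry positive charge. It therefore expected a shorter forming bond to C3 and a longer one to C6. The forecaster reasoned that a weak peroxide bond would be traded for two new carbon-oxygen bonds and a stronger hydroxyl bond. It concluded that the step should be strongly exothermic and that the transition state should come early.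

What has to be known about the geometry? Two distances come at the start, one for each carbon. How close has O2 come to C6 at the saddle point? The calculation has C6-O2 measuring 2.16 Å at the transition state. The forecast of 2.28 Å for C6-O2 was 0.12 Å too long, which counts as a hit. And how close to C3? The optimised structure has C3-O2 measuring 2.08 Å. The forecast of 2.00 Å for C3-O2 was 0.08 Å too short, which counts as a hit. C3-O2 at the transition state, 2.08 Å, is shorter than C6-O2, 2.16 Å. For scale, the end of the path holds C6-O2 measuring 1.48 Å at the product end of the path and C3-O2 measuring 1.39 Å.

What of the peroxide link that has to break? The path pairs O2-O9 measuring 1.42 Å at the reactant end of the path with O2-O9 measuring 1.81 Å at the transition state. And the hydrogen, which has to change oxygens? H2-O4 at the transition state, 1.66 Å, is longer than O2-H2, 1.01 Å.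

Distances belong to single bonds, so a common scale is needed to ask how far each has come. By bond order is meant the Wiberg bond order in the IAO basis, by charge the IAO charge, at B3LYP-D3(BJ)/def2-SVP. Does the path pause anywhere on the way? The path has a single stage. Do the two new bonds to O2 move as a pair? Along the path C3-O2 and C6-O2 change together, and C6-O2 has made 28% of its change in bond order at the transition state. For the peroxide link, O2-O9 has made 45% of its change in bond order. At the hydrogen, O2-H2 has made 7% of its change in bond order, and H2-O4 has made 12% of its change in bond order. Over the whole step, on average the several forming and breaking bonds stand at 24% of their change in bond order. The blind forecast that the transition state would be early holds: the saddle point is early.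

That leaves the energies, and an energy means nothing until its terms are fixed: unless the sentence names something else, read every energy as electronic energy at ωB97M-V/def2-TZVP on geometries from B3LYP-D3(BJ)/def2-SVP in the gas phase and every barrier as measured from the separated molecules. What does the whole step release? The two sides differ by a -59.0 kcal/mol reaction energy at ωB97M-V/def2-TZVP//B3LYP-D3(BJ)/def2-SVP in the gas phase, in electronic energy, between the separate, relaxed molecules of the two sides.

How high is the barrier, and how firmly can one figure be trusted? Does a continuum around the molecules move it? At B3LYP-D3(BJ)/def2-SVP, in electronic energy, the SMD (solvation model based on density) continuum model of toluene in place of the gas phase moves the barrier, counted from the separated molecules, by 0.2 kcal/mol: the two values count as about the same. With the polar medium, at B3LYP-D3(BJ)/def2-SVP, in electronic energy, a conductor-like polarizable continuum model of acetonitrile in place of the gas phase lowers the barrier, counted from the separated molecules, by 1.6 kcal/mol. And the choice of functional and basis set? With the saddle point and the minima on both sides kept as optimised at B3LYP-D3(BJ)/def2-SVP, the barrier in electronic energy above the separated molecules in the gas phase comes to 7.6 kcal/mol at B3LYP-D3(BJ)/def2-SVP, 9.8 kcal/mol at B3LYP-D3(BJ)/def2-TZVP, 23.0 kcal/mol at M06-2X/def2-TZVP, 16.5 kcal/mol at ωB97X-D/6-311+G(d,p) and 19.0 kcal/mol at ωB97M-V/def2-TZVP. The blind forecast of 13.0 kcal/mol for the barrier in electronic energy above the separated molecules at ωB97M-V/def2-TZVP//B3LYP-D3(BJ)/def2-SVP in the gas phase was 6.0 kcal/mol too low.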